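The drawn step joins two molecules: `c1(O)c(cc(/[CH:4]=[CH:2]/C(=O)OC(C)C)oc1)=O.[cH:3]1[cH:1]o[cH:5][cH:9]1>>O(C(=O)[C@@H:2]1[C@@H:4](c2cc(=O)c(co2)O)[C@H:1]2[CH:3]=[CH:9][C@@H:5]1O2)C(C)C`. On the left stand the substrate, an isopropyl ester, and the furan. The C2-C4 double bond of the substrate carries the ester group on C2 and, on C4, a ring that bears a carbonyl group and a hydroxy group. In the furan, C1 and C5 are the two ring carbons bonded to oxygen; C3 is bonded to C1, C9 is bonded to C5, and C3 and C9 are bonded to each other. Two bonds form, C4-C1 and C2-C5. In the product the furan oxygen bridges C1 and C5, C2-C4 drops to a single bond, and C3-C9 becomes double.

In kind, the step is a Diels-Alder reaction.

The forecaster saw the structures, the changing bonds, the method and what was asked, but no number. The forecaster reasoned that the furan would be a poor diene because the step would sacrifice the stabilization of its ring. The ester group on C2 and the ring on C4 should activate the alkene from both ends and should lower the barrier, since the acceptor orbital would spread across an extended conjugated system. The forecaster thought that a substituent on each alkene carbon would add a cost at both forming bonds, and it reasoned that twisting these groups would partly offset the electronic help. The forecaster assumed that the barrier would also include the loss of the contact between the furan and the flat ring.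

For the forming bonds, the two acceptors should pull in opposite directions. Electron flow from the furan into C2 should place negative charge on C4, where it could delocalize into the ring and its carbonyl group. Attack at C4 would instead place the charge next to the ester group. The forecaster judged the ring to be the stronger acceptor and concluded that C2 should be the more electrophilic carbon. C2-C5 should therefore run ahead of C4-C1 at the saddle point. The larger ring on C4 should also keep C4 farther from the furan.

Both geometries and energies are those of OrbMol v2 (a neural network potential). The potential was trained to match ωB97M-V/def2-TZVPD. Geometries and energies both carry a correction from a small network taught on related steps at the potential's target DFT level. The scale is gas-phase electronic energy, from the complex of the two partners.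

The calculation puts the step at an activation barrier of 24.7 kcal/mol; the blind guess of 22.0 kcal/mol for the barrier lay 2.7 kcal/mol too low. For the step as a whole it has a -4.6 kcal/mol reaction energy, from one end of the path to the other. The barrier starts from one arrangement and conformer of the partners, and a lower one may exist.

GFN2-xTB gave the Wiberg bond orders and the charges. Inside the alkene unit the saddle point shows a C2-C4 bond order of 1.39 at the transition state. The furan ring has a C1-C3 bond order of 1.30, a C3-C9 bond order of 1.56 and a C9-C5 bond order of 1.28. The saddle point gives the new bonds a C4-C1 bond order of 0.34 and a C2-C5 bond order of 0.39.

Their geometry comes next, with C4-C1 measuring 1.57 Å at the product end and C2-C5 measuring 1.56 Å in the path's last minimum. The optimised saddle point has a C4-C1 separation of 2.15 Å at the transition state, and the forecast of 2.32 Å for C4-C1 proved 0.17 Å too long. The other new bond shows a C2-C5 distance of 2.06 Å in the transition structure, and the forecast of 2.08 Å for C2-C5 lay 0.02 Å too long.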